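The fluoro member is drawn as `C[C:8]1=[C:3](F)[CH2:1][S:4](=O)(=O)[CH2:7]1>>C[C:8]([C:3](F)=[CH2:1])=[CH2:7].O=[S:4]=O`, and the oxazol-2-yl member as `C[C:8]1=[C:3](c2ncco2)[CH2:1][S:4](=O)(=O)[CH2:7]1>>C[C:8]([C:3](c1ncco1)=[CH2:1])=[CH2:7].O=[S:4]=O`. The two reactions shown share their class: either one, taken from left to right as drawn, is a cheletropic loss of sulfur dioxide from a 3-sulfolene to a diene. In both reactions the left-hand side is a single molecule, a five-membered ring in which S4 is bonded to C1 and C7, and C3 and C8 are joined by a double bond. In both, the right-hand side is two separate molecules: an open-chain diene with the carbon sequence C1, C3, C8, C7, and sulfur dioxide. The C1-S4 and C7-S4 bonds break in both, and on the right-hand side S4 is bonded to its two oxygens alone. C1-C3 rises to a double bond, C8-C7 rises to a double bond, and C3-C8 drops to a single bond. No pair of atoms unbonded on the left-hand side is bonded on the right-hand side. The one group that is changed stands on C3: a fluorine atom in the fluoro member, and in the oxazol-2-yl member an oxazole ring attached through the carbon between its nitrogen and oxygen. On the left-hand side C3 is a ring atom with a double bond to C8, and C1 stands between it and S4. On the right-hand side the group is still on C3, now an inner carbon of the diene, with a double bond to C1. The group therefore sits on an atom whose bonds change, on both sides, and next to C1, which loses its bond to S4.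

Reaction energies are ranked with their signs, the more negative being the lower, and not ranked at 1.0 kcal/mol or less apart; either member's reaction energy is a difference between the separate, relaxed molecules of the two sides: right-hand side less left-hand side; only the level changes; the reaction energies stay electronic and in the gas phase; the four numbers rest on the structures optimised at B3LYP-D3(BJ)/def2-SVP. Taken at M06-2X/def2-TZVP, the reaction energy is 14.3 kcal/mol in the fluoro member's case and 20.5 kcal/mol in the oxazol-2-yl member's, so that the fluoro member lies 6.2 kcal/mol lower. The fluoro member has a reaction energy of 15.1 kcal/mol at ωB97M-V/def2-TZVP, the oxazol-2-yl member one of 20.8 kcal/mol: the fluoro member is lower in reaction energy by 5.7 kcal/mol. Subtracting the fluoro member's reaction energy from the oxazol-2-yl member's gives the energy of a formal exchange: the oxazol-2-yl member's reaction forwards, the fluoro member's backwards. Between M06-2X/def2-TZVP and ωB97M-V/def2-TZVP the shifts in reaction energy are +0.8 kcal/mol for the fluoro member, +0.3 kcal/mol for the oxazol-2-yl member: the difference goes from +6.2 kcal/mol to +5.7 kcal/mol, a change of 0.5 kcal/mol. From 294 reactions of this class 438 pairs were formed and counted: a pair's difference changes by a median of 0.2 kcal/mol, against 0.9 kcal/mol for a reaction energy alone, both as sizes; in eight pairs out of ten the change is 0.5 kcal/mol or less; of 333 pairs with a lower member at M06-2X/def2-TZVP, that member is still the lower at ωB97M-V/def2-TZVP in 314, the other one in none, and the call is too close in 19; this pair was itself counted for the class. If a pair is a new one of this class, no correction is applied: the difference at M06-2X/def2-TZVP is taken over at ωB97M-V/def2-TZVP, and eight times out of ten that misses by 0.5 kcal/mol or less; the lower member stays the lower in 314 of 333 pairs that can be ranked; one reaction energy alone shifts by 0.9 kcal/mol in the median, at least double the 0.2 kcal/mol of a difference; whether either level is right in itself, these counts do not say. The rule, applied to this pair, misses by 0.5 kcal/mol, within the 0.5 kcal/mol allowed; and the fluoro member keeps the lower reaction energy from M06-2X/def2-TZVP to ωB97M-V/def2-TZVP.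

How often such an estimate holds was counted on some computed cases of the class; for further cases it may hold less often.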